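The step as drawn: `COC(=O)O[C:6]1=[C:1](C(F)(F)F)[CH2:8][N:4]=[N:3][CH2:2]1>>COC(=O)O[C:6]([C:1](C(F)(F)F)=[CH2:8])=[CH2:2].[N:4]#[N:3]`. As drawn, from left to right, this step is a retro-Diels-Alder loss of dinitrogen from a 3,6-dihydropyridazine to a diene.

C6 carries an oxygen that links it to a methyl carbonate group, and its neighbour C1 carries a trifluoromethyl group. These two carbons are joined by a carbon-carbon double bond inside the ring. Next to each of them stands a methylene carbon: C2 is bonded to C6, and C8 is bonded to C1. Each methylene carbon also has one bond to a nitrogen, C2 to N3 and C8 to N4. N3 and N4 are joined by a double bond, and that closes a ring of six atoms, four carbons and two nitrogens. The molecule is neutral and carries no formal charges.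

Two bonds break in the step, C8-N4 and C2-N3, and these are the two bonds that tie the nitrogens into the ring. With both broken, the ring is open and two molecules stand on the right. One is dinitrogen, in which N3-N4 is a triple bond. The other is an open chain of four carbons in the sequence C2, C6, C1, C8. In that chain, C8-C1 rises to a double bond and C6-C2 rises to a double bond, while C1-C6 drops to a single bond. C2 and C8 are the two ends of the diene, and C6 and C1 are its inner carbons.

The level is B3LYP-D3(BJ)/def2-SVP throughout, and the kind of energy is electronic; a barrier is counted from the reactant at its lowest located minimum; nothing was optimised in a solvent model: the gas-phase geometries are kept, and the energy in such a model is computed on them as they are. In a conductor-like polarizable continuum model of acetonitrile this step's barrier is 11.3 kcal/mol; in the SMD (solvation model based on density) continuum model of acetonitrile it is 12.2 kcal/mol: a change of +0.9 kcal/mol. Looking at all 345 counted steps of this class, the same change of model shifts the barrier by +0.7 kcal/mol in the median, and by +0.5 kcal/mol to +0.9 kcal/mol in eight of ten; this step is one of the counted; it lies at the upper edge of that span. Where a further step of this class comes in, to get the barrier in the SMD model of acetonitrile, add 0.7 kcal/mol to the one in the conductor-like model of acetonitrile; the margin on that is 0.2 kcal/mol, the farthest that the span runs from its median; the margin is as wide as the shift scatters in the class and says nothing of a model's accuracy. Worked through for this step, 11.3 kcal/mol plus 0.7 kcal/mol equals 12.0 kcal/mol; the calculation in the SMD model of acetonitrile gives 12.2 kcal/mol; the gap, 0.2 kcal/mol, lies inside the margin; the barrier in the conductor-like model of acetonitrile, left as it is, lies 0.9 kcal/mol from the value computed in the SMD model of acetonitrile.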